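`C[SiH:5](C)[C@H:6]1[CH:7]=[CH:3][CH:4]=[C:2]1C=O`

The dimethylsilyl group, a silicon atom Si5 bearing two methyl groups and one hydrogen, sits on C6, and C6 also carries one hydrogen of its own. C6 is the one saturated carbon of the ring, and with four different substituents it is a stereocentre. Its two ring neighbours differ: C2 carries a formyl group and has no hydrogen, whereas C7 carries one hydrogen and nothing else. The reactant, `C[SiH](C)[C@H]1C=CC=C1C=O`, is a cyclopentadiene: a five-membered carbon ring with two double bonds and one saturated carbon, substituted here by a silyl group and a formyl group. Going round the ring in `C[SiH:5](C)[C@H:6]1[CH:7]=[CH:3][CH:4]=[C:2]1C=O`, the atoms run C6, C7, C3, C4, C2 and back to C6, and C3 and C4 each carry one hydrogen. In the reaction the silyl group moves along the ring from C6 to C7, the neighbour on the side away from C2. Si5-C6 breaks and Si5-C7 forms. The double bonds of the ring shift as well: C7-C3 drops to a single bond and C6-C2 rises to a double bond, and C4-C2 drops to a single bond and C3-C4 rises to a double bond. The product, `C[SiH:5](C)[C@H:7]1[CH:3]=[CH:4][C:2](C=O)=[CH:6]1`, is again a cyclopentadiene, and its saturated carbon is C7, which carries Si5 and its own hydrogen and is the stereocentre of the product. Si5 keeps both methyl groups and its hydrogen. C6 keeps its hydrogen and stands as a doubly bonded ring carbon between C7 and C2. The formyl group stays on C2, which in the product lies one ring atom away from the carbon bearing silicon. A card of this reaction's class is counted over 43 reactions that we have computed ourselves, each with a path that joins its two ends; each is, as drawn, a [1,5]-sigmatropic shift of a silyl group around a cyclopentadiene ring; all of them are computed here along the path that moves the silyl group from the saturated ring carbon to the neighbouring ring carbon on the side away from the ring's other group, and start from a 5-(dimethylsilyl)cyclopentadiene with a group at position 1, a 5-silylcyclopentadiene with a group at position 1 or a 5-(trimethylsilyl)cyclopentadiene with a group at position 1. The level is ωB97M-V/def2-TZVP//B3LYP-D3(BJ)/def2-SVP in the gas phase, the energies are electronic, and a barrier counts from the minimum at the reactant end of the path. The card's median barrier is 12.8 kcal/mol, and eight of ten of its barriers lie between 12.3 kcal/mol and 14.3 kcal/mol. With each member left out in turn, the median of the others misses its barrier by 0.7 kcal/mol on the mean and comes within two kcal/mol for 91% of them. For this reaction the estimate, the median of the other members, is 12.8 kcal/mol. The barrier from the calculation itself is 13.0 kcal/mol. Among the card's barriers this one lies inside the span that holds eight of ten. The estimate missed by 0.2 kcal/mol, too low; that is smaller than the card's mean error of 0.7 kcal/mol. At the saddle point, for Si5-C7 eight of ten of the card's reactions have 2.14 Å to 2.20 Å, the card estimates 2.15 Å, and the calculation gives 2.22 Å; for Si5-C6 eight of ten of the card's reactions have 2.14 Å to 2.19 Å, the card estimates 2.16 Å, and the calculation gives 2.21 Å. Judged by how far the bond changes have come, the transition state is central.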